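Before any energy, what do the drawings themselves give? One partner, `[CH2-:1][N+:6]#[C:3]c1ccc(OC)cc1`, carries on C3 a benzene ring with a methoxy group at the position opposite. C3 is drawn triply bonded to N6, the atom with the formal positive charge, and N6 is bonded in turn to C1, a methylene carbon with the formal negative charge. The two formal charges therefore stand on neighbouring atoms. The other partner, `[CH2:5]=[CH:9][Se]C`, is a two-carbon unit with a double bond: C9 carries one hydrogen and the selenium atom with its methyl group, and C5 is the bare methylene end, with nothing on it but two hydrogens.

With the labels in place, the step is `COc1ccc([C:3]#[N+:6][CH2-:1])cc1.C[Se][CH:9]=[CH2:5]>>COc1ccc([C:3]2=[N:6][CH2:1][C@H:9]([Se]C)[CH2:5]2)cc1`. The step drawn here, read from left to right, is a 1,3-dipolar cycloaddition of a nitrile ylide to an alkene.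

Reading across the arrow, two bonds form, C3-C5 and C1-C9, and C5-C9 drops to a single bond. The product, `COc1ccc([C:3]2=[N:6][CH2:1][C@H:9]([Se]C)[CH2:5]2)cc1`, contains a five-membered ring. In that ring the benzene ring stays on C3 and the selenium group stays on C9, while C1 and C5 are ring methylene carbons. N6 is drawn with a double bond to C3, and the two formal charges are gone.

That much is the drawing, and the drawing leaves things open. Where along the path does the transition state lie? How high does it stand? What state are the two new bonds in at chosen places on the path? And do they change together, or one after the other? Each of these needs a number, and each number needs its terms. What follows is electronic energy at B3LYP-D3(BJ)/def2-SVP in the gas phase wherever nothing else is named, with each barrier counted from the complex of the two partners. Bond orders are Wiberg bond orders in the IAO basis.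

Take the position of the saddle point. The transition state lies at 44% of the stretch of the path in which the bonds change. How high is it, and what does a second level give? The climb comes out as a barrier of 11.4 kcal/mol in electronic energy above the complex of the two partners at B3LYP-D3(BJ)/def2-SVP in the gas phase, and beside it stands a barrier of 12.6 kcal/mol in electronic energy above the complex of the two partners at ωB97M-V/def2-TZVP//B3LYP-D3(BJ)/def2-SVP in the gas phase.

And the state of the bonds at that saddle point? Judged by how far the bond changes have come, the transition state is early, and at the transition state, C3-C5 and C1-C9 are about equally far along.

What do the two gaps look like on the far side of the saddle point? The things to read are the distance from C3 to C5, the distance from C1 to C9, and the bond order of each. 51% into the stretch of the path in which the bonds change, the electronic energy at B3LYP-D3(BJ)/def2-SVP in the gas phase stands at 10.7 kcal/mol above the complex of the two partners; C3-C5 is 2.29 Å long (bond order 0.36), C1-C9 is 2.44 Å long (0.32).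

Those figures belong to one place on the path. The items to read at the next place are the same: the energy, the two lengths, the two bond orders. 99% into that stretch the energy stands at -47.0 kcal/mol; C3-C5 is 1.73 Å long (bond order 0.93), C1-C9 is 1.67 Å long (0.94). The point at 99% of that stretch is not the path's end: its energy stands 18.0 kcal/mol above the minimum at the product end of the path. The calculation finds a reaction energy in electronic energy between the minima at the two ends of the path at B3LYP-D3(BJ)/def2-SVP in the gas phase that comes to -65.0 kcal/mol.

One question remains: do C3-C5 and C1-C9 change together, or one after the other? C3-C5 reaches half of its change at 59% of the stretch of the path in which the bonds change, and C1-C9 reaches half of its change at 60% of that stretch. Along the path C3-C5 and C1-C9 change together, and the path runs in one stage. This step's reaction energy is better taken from ωB97M-V/def2-TZVP, which on the same geometries gives -72.6 kcal/mol.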